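Question: for the step `C[Si](C)(C)[CH:2]=[N+:6]=[N-:3].C[C:8]#[CH:1]>>C[Si](C)(C)[C@@H:2]1[N:6]=[N:3][C:8](C)=[CH:1]1`, how high is the barrier, how long are the two forming bonds at the transition state, and where on the path does that transition state lie?

The forecaster could see the structures and the bonds that change, and it could see no number of the calculation. The step drawn here, read from left to right, is a 1,3-dipolar cycloaddition of a diazo compound to an alkyne. Partner A is `C[Si](C)(C)[CH:2]=[N+:6]=[N-:3]`, which bears C2, N3 and N6, and partner B is `[CH:1]#[C:8]C`, which bears C1 and C8. In partner A, C2 carries the trimethylsilyl group and is joined to N6, and N6 is joined to N3. In partner B, C8 carries the methyl group and is triply bonded to C1. Two bonds form, C2-C1 and N3-C8, and they close a ring of five atoms in the product.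

The forecaster pictured C2 as the nucleophilic end of partner A and N3 as its electrophilic end. The forecaster reasoned that the silyl group would push electron density onto C2. The forecaster expected the methyl group to make C8 richer (probably a mistake, since a methyl group enriches the far carbon, C1) and more encumbered. It expected C2-C1 to be much further along than N3-C8 at the transition state. The forecaster mistakenly thought that the silyl group and the methyl group would press against each other in the forming ring and so stretch N3-C8 further, but the two groups lie apart, on C2 and C8, with C1 between them.

For the barrier, the forecaster judged that partner B was not an activated alkyne and that the electronic barrier should be moderate. The forecaster reasoned that joining two molecules into one would add a large entropic penalty in free energy. For the position on the path, the forecaster concluded that the alkyne bond and the diazo framework should still be largely intact at the transition state, and that the transition state should lie early.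

Now the calculation, beginning with the course of the path. Along the path the bonds change in one stage. The optimised structure has C2-C1 measuring 2.22 Å at the transition state. The forecast of 2.22 Å for C2-C1 proved exactly right, which counts as a hit. The same computed geometry has N3-C8 measuring 2.30 Å. The forecast of 2.58 Å for N3-C8 proved 0.28 Å too long. The ring then closes on C2-C1 measuring 1.47 Å at the product end of the path and N3-C8 measuring 1.41 Å.

The next part of the question needs the electronic structure of the saddle point. The bond orders are of Wiberg's kind, in the IAO basis and the charges are IAO charges, at B3LYP-D3(BJ)/def2-SVP. The new bonds show a C2-C1 bond order of 0.33 at the transition state and an N3-C8 bond order of 0.26. Alongside them stand a C2-N6 bond order of 1.33, a C1-C8 bond order of 2.53 and an N6-N3 bond order of 2.25. Set against the whole path, C2-C1 stands at 30% of its change in bond order, and N3-C8 stands at 22% of its change in bond order. The two forming bonds have made 26% of their change in bond order on average, with a synchronicity of 0.85 at the transition state. On the place of the saddle point along the path, the blind forecast that the transition state would be early holds: the transition state is early.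

Between the two partners, partner A has given up 0.09 e of charge at the transition state, and partner B has taken up 0.09 e of charge at the transition state. For the frontier orbitals of the pair, the gap from the HOMO of partner A to the LUMO of partner B at B3LYP-D3(BJ)/def2-SVP, 7.2 eV, is larger than the gap from the HOMO of partner B to the LUMO of partner A at B3LYP-D3(BJ)/def2-SVP, 6.2 eV.

The last part of the question is the height of the pass. The setting, unless another is named: free energy (harmonic, 1 atm), ωB97M-V/def2-TZVP//B3LYP-D3(BJ)/def2-SVP, the gas phase, with a barrier measured from the separated molecules. What each partner pays to reach its shape at the saddle point comes next: the electronic distortion energy of partner A at B3LYP-D3(BJ)/def2-SVP in the gas phase, 19.0 kcal/mol, is larger than that of partner B, 10.1 kcal/mol. Against that cost stands an electronic interaction energy of -14.4 kcal/mol between the two distorted partners at the transition state at B3LYP-D3(BJ)/def2-SVP in the gas phase. The whole step, from one side of the drawn equation to the other, carries a reaction energy of -39.3 kcal/mol in free energy (harmonic, 1 atm) between the separate, relaxed molecules of the two sides at ωB97M-V/def2-TZVP//B3LYP-D3(BJ)/def2-SVP in the gas phase. For the climb itself, the calculation finds a 14.6 kcal/mol barrier in electronic energy above the separated molecules at B3LYP-D3(BJ)/def2-SVP in the gas phase. The quantity that the question asks for is a 31.4 kcal/mol barrier in free energy (harmonic, 1 atm) above the separated molecules at ωB97M-V/def2-TZVP//B3LYP-D3(BJ)/def2-SVP in the gas phase. The blind forecast of 27.5 kcal/mol for the barrier in free energy (harmonic, 1 atm) above the separated molecules at ωB97M-V/def2-TZVP//B3LYP-D3(BJ)/def2-SVP in the gas phase proved 3.9 kcal/mol too low.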